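Let us begin with what the forecaster could see, and what it could not. It had the structures, the bonds that change, the level, the medium and the question. It had no number from the calculation. You get the same view here: `CO[C@](c1c(-c2ccc(C(C)(C)C)cc2)c(C#N)c(SC)n1C)([O-:2])[NH+:6]1CCCC1.c1cc[nH:5][c:7](=[O:10])c1>>CO[C@](c1c(-c2ccc(C(C)(C)C)cc2)c(C#N)c(SC)n1C)([OH:2])[N:6]1CCCC1.c1cc[n:5][c:7]([OH:10])c1`.

What can you read off that drawing? In the substrate, O2 carries a negative charge and N6 carries a positive one, and both atoms are bonded to the same carbon, which also bears a methoxy group and a ring. In the pyridone, H5 sits on N5, and C7 carries O10 as a double bond. On the right-hand side, neither O2 nor N6 bears a charge. Which bonds must change? O2-H5 and H6-O10 form, while N6-H6 and N5-H5 break.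

The step is a proton relay through 2-pyridone that turns a zwitterionic tetrahedral adduct into the neutral form.

What did the forecaster make of this? The forecaster reasoned that the separated charges would be poorly stabilised in the gas phase. It reasoned that neutralising them would release far more energy than the change of the pyridone into its hydroxy tautomer would cost. The barrier should therefore be very low. The forecaster pictured an asynchronous relay. It expected O2 to pull H5 first, and that pull should give the pyridone pyridonate character. O10 would then be basic enough to take H6 from N6. At the saddle point, N5-H5 should be clearly stretched. H6 should lie closer to N6, and H6-O10 should remain long. The forecaster concluded that the barrier would mostly reflect the compression of the ring and the initial stretching of the nitrogen-hydrogen bond.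

So what does the calculation say? The origin of the coordinates and energies is OrbMol v2, which is a neural network potential. Now to the energies: the measure is gas-phase electronic energy, from the minimum at the start of the path; at the reactant end the molecules form one complex.

How high is the climb? The calculation finds a barrier of 3.9 kcal/mol. The blind guess of 3.0 kcal/mol for the barrier turned out 0.9 kcal/mol too low. For the whole step, the computation shows a -2.4 kcal/mol reaction energy, between the two end minima, with the products together as one complex. Only one starting arrangement and conformer of the partners was followed.

Now for the geometry, and you should take the two bonds to nitrogen next. The optimised structures have an N6-H6 separation of 1.04 Å at the start of the path and N5-H5 at 1.05 Å at the path's start. What becomes of them at the transition state? You find N6-H6 at 1.09 Å in the transition structure and N5-H5 at 1.34 Å at the saddle. The forecast of 1.30 Å for N5-H5 ended up 0.04 Å too short.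

Lengths are one reading of that structure, and bond orders are another. Bond orders are Wiberg values, computed with GFN2-xTB. The two bonds to nitrogen carry a bond order of 0.71 for N6-H6 in the transition state and a bond order of 0.37 for N5-H5. The two bonds that form carry a bond order of 0.50 for O2-H5 and a bond order of 0.18 for H6-O10. And the carbon-oxygen bond of the pyridone? There you have a bond order of 1.39 for O10-C7.

That leaves the lengths of the two bonds to oxygen. In the products you see O2-H5 at 0.99 Å at the path's product end and H6-O10 at 1.00 Å in the path's last minimum. And at the saddle point? You find O2-H5 at 1.16 Å at the transition state and H6-O10 at 1.51 Å at the transition state. The forecast of 1.42 Å for H6-O10 proved 0.09 Å too short. The potential was built to copy ωB97M-V/def2-TZVPD. A fit to DFT on like steps lowered the energy of the saddle point by three tenths of a kcal/mol. The electronic energies hold no zero-point energy, while a hydrogen moves in this step.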